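In `Clc1ccccc1[C:2]([CH:1]=[C:10]=[O:4])=[O:7].FC(F)(F)[CH:8]=[O:6]>>FC(F)(F)[C@H:8]1[O:7][C:2](c2ccccc2Cl)=[CH:1][C:10](=[O:4])[O:6]1` the bonds to be made are O7-C8 and C10-O6, and the bonds to be given up are the second bonds of three double bonds, while every atom pair joined in the reactants stays joined. The step drawn here, read from left to right, is a [4+2] cycloaddition of an alpha-oxoketene with a carbonyl compound to a 1,3-dioxin-4-one.

The alpha-oxoketene `[O:4]=[C:10]=[CH:1][C:2](=[O:7])c1ccccc1Cl` is built on the chain O7, C2, C1, C10, with O4 on its end carbon. C10 carries two double bonds, one to O4 and one to C1, and bears no hydrogen. C1 bears one hydrogen and a single bond to C2. C2 is a ketone carbon: it is double-bonded to O7 and carries a benzene ring with a chlorine atom at the ortho position. The two ends of this four-atom unit O7, C2, C1, C10 are O7 and C10. The partner `[O:6]=[CH:8]C(F)(F)F` is trifluoroacetaldehyde, whose carbonyl carbon C8 bears one hydrogen and a trifluoromethyl group and is double-bonded to O6. O7 bonds to C8 and C10 bonds to O6, so each end of the four-atom unit is joined to one atom of the aldehyde carbonyl group. O7-C2 drops to a single bond, as do C1-C10 and C8-O6, and C2-C1 rises to a double bond. O4-C10 is drawn as a double bond on both sides.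

The product `[O:4]=[C:10]1[CH:1]=[C:2](c2ccccc2Cl)[O:7][C@H:8](C(F)(F)F)[O:6]1` has a new six-membered ring of C8, O7, C2, C1, C10 and O6. C8 is now a stereocentre, drawn as one enantiomer, bearing hydrogen, the trifluoromethyl group and two ring oxygens.

Gas phase, electronic energies, barriers from the complex of the two partners; the geometries come from B3LYP-D3(BJ)/def2-SVP. The barriers here count from the complex to which the two molecules first bind: at B3LYP-D3(BJ)/def2-SVP it lies 9.8 kcal/mol below them, and from them the barrier would read -3.6 kcal/mol, a negative number. The depth of the complex is no sharp number here: in a double-zeta basis close partners borrow each other's basis functions, and that lowers both the complex and the transition state by a few kcal/mol against the separated molecules. This step's barrier reads 6.2 kcal/mol at B3LYP-D3(BJ)/def2-SVP and 9.2 kcal/mol at ωB97M-V/def2-TZVP, a move by +3.0 kcal/mol. In its class, 248 steps computed alike, the same change comes to +3.2 kcal/mol in the median and to between +2.1 kcal/mol and +3.8 kcal/mol in eight of ten: this step lies inside that span. A next step of this class computed alike: its barrier at B3LYP-D3(BJ)/def2-SVP plus the class's median, give or take 1.1 kcal/mol, is what to expect at ωB97M-V/def2-TZVP: it held in eight of ten or more of these steps. On this step itself 6.2 kcal/mol with the median added gives 9.4 kcal/mol, 0.2 kcal/mol from the 9.2 kcal/mol at ωB97M-V/def2-TZVP: within that allowance; taken as it is, the barrier at B3LYP-D3(BJ)/def2-SVP misses that at ωB97M-V/def2-TZVP by 3.0 kcal/mol; this step is one of the 248 steps counted.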